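`O/N=[CH:9]\[C:5](=[O:4])[NH:3]O`

Notes to self, starting with the groups around the reacting atoms. C5 is a carbonyl carbon, double-bonded to O4, with two further neighbours: C9 and N3. C9 is an oxime carbon: it bears one hydrogen and a double bond to a nitrogen that holds a hydroxyl group. N3 bears one hydrogen and a hydroxyl group of its own, so C5 and N3 make up a hydroxamic acid. There is no formal charge anywhere in the reactant, and no drawn molecule here has a ring.

The step as drawn: `O/N=[CH:9]\[C:5](=[O:4])[NH:3]O>>[O+:4]#[C-:5].O/N=[CH:9]\[NH:3]O`.

The steps of its class are taken from two public data sets and computed anew: those in which the same pattern of bonds between the same elements forms, breaks and changes in order.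

One molecule on the left, two on the right. Two bonds break, both of them at C5: C5-C9 and N3-C5. One bond forms: N3-C9. C5 and O4 leave as carbon monoxide, `[C-:5]#[O+:4]`, in which C5-O4 is drawn as a triple bond, with a formal negative charge on C5 and a formal positive charge on O4. The other product is `O/N=[CH:9]\[NH:3]O`, and what is new in it is the single bond N3-C9: C9 now bears N3 where it bore C5, and N3 now bears C9 where it bore C5. No hydrogen changes place in the drawing, and both hydroxyl groups stay on their nitrogens. The double bond from C9 to the oxime nitrogen is there on both sides of the arrow. At the saddle point, three of the four labelled atoms form a ring, and a bond that changes lies outside it.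

The geometries come from B3LYP-D3(BJ)/def2-SVP; the barriers, electronic energies in the gas phase, count from the minimum at the reactant end of the path. Between B3LYP/def2-SVP and B3LYP-D3(BJ)/def2-SVP this step's barrier moves by -0.2 kcal/mol: from 81.1 kcal/mol to 80.9 kcal/mol. Over 58 steps of the class, computed alike, that change has a median of -0.6 kcal/mol; its middle eight tenths run from -1.3 kcal/mol to -0.1 kcal/mol: this step lies inside that span. What to allow for on a next step of this class computed alike: 0.7 kcal/mol around the barrier at B3LYP/def2-SVP with the class's median added, as in eight of ten or more of these steps. This step's own sum, 80.5 kcal/mol, misses its barrier at B3LYP-D3(BJ)/def2-SVP by 0.4 kcal/mol: within the allowance; with nothing added the two barriers lie 0.2 kcal/mol apart; this step is itself among the 58 steps counted.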